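Let us put the step on the board and look at it unhurriedly: `FC(CO[C@]([C@@H]([C@@H]1[C@@H]([C@H]2C(=CC(C2=C(C)C[C@H]1OC(=O)C)=O)C)O)C)([O-:4])[NH2+:10]CCC)(F)F.c1c[c:9](=[O:2])[nH:3]cc1>>C1(=C2[C@H](C(C)=CC2=O)[C@@H](O)[C@H]([C@@H](C1)OC(C)=O)[C@@H](C)[C@](OCC(F)(F)F)([NH:10]CCC)[OH:4])C.[c:9]1([OH:2])[n:3]cccc1`.

On seeing these structures, the forecaster pictured the pyridone as a bifunctional shuttle. In kind, the step is a proton relay by way of 2-pyridone which converts a zwitterionic tetrahedral adduct into the neutral one.

Let us read what is drawn. In the substrate, N10 bears a positive charge and O4 a negative one, and both sit on the one carbon that also bears the trifluoroethoxy group. In the pyridone, N3 bears H3, and its neighbour C9 bears O2. Two bonds form, O4-H3 and H10-O2, and two break, N10-H10 and N3-H3. O2-C9 falls to a single bond. The remainder of the substrate, with its hydroxyl and acetate groups, carries none of the changing bonds.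

Now we follow the forecaster's thinking. The forecaster reasoned that charges this close should be very unfavourable in the gas phase. It argued that O4 would remain a strong base despite the trifluoroethoxy group. The forecaster judged that neutralising the charges should release a large amount of energy, even after paying for what it mistook for the less favoured tautomer (in the gas phase the free hydroxypyridine is slightly more stable than the pyridone). It concluded that such a step should have a low barrier and little intrinsic cost, since only protons between heteroatoms move. Zero-point loss in the moving protons should lower that barrier, and the forecaster assumed that ordering the cyclic arrangement would add little because the partners are already bound.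

The same reasoning reached the geometry. The forecaster reasoned that O4 would pull H3 first, since it expected the strongest driving force there. It expected O2 to turn strongly basic and then take H10 from N10. At the saddle point, H3 should be essentially transferred, with O4-H3 only slightly longer than a normal hydroxyl bond. H10 should be the proton in flight, with H10-O2 well above a normal hydroxyl bond.

We turn to the calculation. A neural network potential named OrbMol v2 yielded coordinates and energies. Numbers mean gas-phase free energy (low modes treated after Grimme, 298 K, 1 atm), counted from the path's first minimum; at the start of the path the molecules lie together as a single complex.

The height comes first on our board, and for this relay we write down a barrier of 2.0 kcal/mol. The blind guess of 3.0 kcal/mol for the barrier came out 1.0 kcal/mol too high. The start is one located arrangement of the partners, in one conformer, which need not be the lowest.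

Now the geometry, taking the two bonds that break. We begin with N10-H10 of length 1.05 Å in the path's first minimum and N3-H3 at 1.04 Å at the start of the path. Set beside them, the saddle point shows an N10-H10 length of 1.14 Å at the transition state and N3-H3 at 1.36 Å in the transition structure.

Lengths alone tell us only part of what we want to see, so we add a second measure. GFN2-xTB gave the Wiberg bond orders. For the same two bonds we note N10-H10 with a bond order of 0.62 at the transition state and N3-H3 with a bond order of 0.36. The two bonds that form carry O4-H3 with a bond order of 0.51 and H10-O2 with a bond order of 0.26. In the pyridone ring we write O2-C9 with a bond order of 1.35.

That leaves the lengths of the two forming bonds, one on each oxygen. On O4 we mark our reference with O4-H3 at 0.99 Å at the product end of the path. The saddle point holds O4-H3 at 1.15 Å at the transition state. The guess of 1.07 Å for O4-H3 proved 0.08 Å too short.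

We do the same on O2, and the reference here is H10-O2 at 1.00 Å at the product end. The saddle point has H10-O2 of length 1.39 Å at the saddle. The guess of 1.32 Å for H10-O2 lay 0.07 Å too short. The potential aims to copy ωB97M-V/def2-TZVPD. The energy of the saddle point was lowered by three tenths of a kcal/mol, to match DFT on similar steps.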